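`C/C(c1cccnc1)=[C:8]1/[CH2:6][C:1](=O)[O:9]1`

Reading the drawing before anything else. C1 is the carbonyl carbon and is bonded to O9. C6 is a methylene between C1 and C8. C8 also holds O9, plus a double bond out of the ring to a carbon bearing a methyl group and a pyridine ring. The reactant contains a four-membered lactone ring.

The whole change: `C/C(c1cccnc1)=[C:8]1/[CH2:6][C:1](=O)[O:9]1>>CC(c1cccnc1)=[C:8]=[CH2:6].O=[C:1]=[O:9]`. The step drawn here, read from left to right, is a loss of carbon dioxide from a 4-alkylidene beta-lactone to an allene. C6-C1 and O9-C8 break, while C6-C8 and C1-O9 each rise to a double bond.

From the structures one would expect the opening of the ring and the formation of carbon dioxide to pay back energy. The forecaster reasoned that the allene would cost energy. It also reasoned, mistakenly, that conjugation between alkene and carbonyl would be lost; the two are not directly conjugated, being separated by C6 on one side of the ring and O9 on the other. The forecaster concluded that the products would still lie below the reactant. For the climb, the forecaster pictured a polarized transition state with O9-C8 lengthening first. The alkylidene group should make that bond harder to break, the forecaster argued, on the mistaken premise that the outer double bond would have to twist out of conjugation; forming the allene requires no such twist. The forecaster concluded that these costs would go into the barrier.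

Now the heights, and the convention for them: barriers are counted from the reactant at its lowest located minimum; unless something else is named they are given in electronic energy, in the gas phase, at ωB97M-V/def2-TZVP//B3LYP-D3(BJ)/def2-SVP. The calculation arrives at a barrier in electronic energy above the reactant at its lowest located minimum at ωB97M-V/def2-TZVP//B3LYP-D3(BJ)/def2-SVP in the gas phase that comes to 51.2 kcal/mol. On this height: the blind forecast of 42.0 kcal/mol for the barrier in electronic energy above the reactant at its lowest located minimum at ωB97M-V/def2-TZVP//B3LYP-D3(BJ)/def2-SVP in the gas phase came out 9.2 kcal/mol too low.

Where does the count start? The minimum at the reactant end of the path is a starting point of its own, and it carries a barrier in electronic energy above the minimum at the reactant end of the path at ωB97M-V/def2-TZVP//B3LYP-D3(BJ)/def2-SVP in the gas phase that comes to 50.9 kcal/mol.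

Next, other levels on the same geometries. The reference is a barrier in electronic energy above the reactant at its lowest located minimum at B3LYP-D3(BJ)/def2-SVP in the gas phase that comes to 47.7 kcal/mol. Beside it stands a barrier in electronic energy above the reactant at its lowest located minimum at B3LYP-D3(BJ)/def2-TZVP//B3LYP-D3(BJ)/def2-SVP in the gas phase that comes to 43.9 kcal/mol. In electronic energy in the gas phase, the change from B3LYP-D3(BJ)/def2-SVP to B3LYP-D3(BJ)/def2-TZVP//B3LYP-D3(BJ)/def2-SVP lowers the barrier, counted from the reactant at its lowest located minimum, by 3.8 kcal/mol. The remaining entry is a barrier in electronic energy above the reactant at its lowest located minimum at ωB97X-D/6-311+G(d,p)//B3LYP-D3(BJ)/def2-SVP in the gas phase that comes to 50.4 kcal/mol. In electronic energy in the gas phase, the change from B3LYP-D3(BJ)/def2-SVP to ωB97X-D/6-311+G(d,p)//B3LYP-D3(BJ)/def2-SVP raises the barrier, counted from the reactant at its lowest located minimum, by 2.7 kcal/mol.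

Continuum solvent comes last, with two models for each of two solvents. Going from the gas phase to a conductor-like polarizable continuum model of acetonitrile at B3LYP-D3(BJ)/def2-SVP, in electronic energy, lowers the barrier, counted from the reactant at its lowest located minimum, by 2.1 kcal/mol, and going from the gas phase to the SMD (solvation model based on density) continuum model of acetonitrile at B3LYP-D3(BJ)/def2-SVP, in electronic energy, lowers the barrier, counted from the reactant at its lowest located minimum, by 1.5 kcal/mol. Going from the gas phase to a conductor-like polarizable continuum model of toluene at B3LYP-D3(BJ)/def2-SVP, in electronic energy, lowers the barrier, counted from the reactant at its lowest located minimum, by 1.1 kcal/mol, and going from the gas phase to the SMD (solvation model based on density) continuum model of toluene at B3LYP-D3(BJ)/def2-SVP, in electronic energy, moves the barrier, counted from the reactant at its lowest located minimum, by 0.7 kcal/mol, which counts as about the same.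

Last question: where does the step lead? The path ends with a -1.8 kcal/mol reaction energy in electronic energy between the minima at the two ends of the path at ωB97M-V/def2-TZVP//B3LYP-D3(BJ)/def2-SVP in the gas phase. The geometry's own level has a -3.6 kcal/mol reaction energy in electronic energy between the minima at the two ends of the path at B3LYP-D3(BJ)/def2-SVP in the gas phase. The two sides show a 0.6 kcal/mol reaction energy in electronic energy between the separate, relaxed molecules of the two sides at ωB97M-V/def2-TZVP//B3LYP-D3(BJ)/def2-SVP in the gas phase. The blind forecast of -5.0 kcal/mol for the reaction energy in electronic energy between the separate, relaxed molecules of the two sides at ωB97M-V/def2-TZVP//B3LYP-D3(BJ)/def2-SVP in the gas phase came out 5.6 kcal/mol too low.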